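Groups at the reacting atoms come straight off the drawing: `[CH2:5]=[O+:4][O-:1].O=C1CC[CH:3]=[C:6]1Br>>O=C1CC[C@H:3]2[CH2:5][O:4][O:1][C@@:6]12Br`.

The step drawn here, read from left to right, is a 1,3-dipolar cycloaddition of a carbonyl oxide to an alkene.

On the alkene partner, `O=C1CC[CH:3]=[C:6]1Br`, C6 carries the bromine and stands next to the ketone carbonyl, while C3 carries a hydrogen. That molecule is a five-membered ring ketone with its alkene inside the ring. The other partner, `[CH2:5]=[O+:4][O-:1]`, has a plain methylene end at C5, doubly bonded to O4, which bears the formal plus charge; O1 is the terminal oxygen and bears the formal minus charge. The reacting atoms are C5 and O1 of the dipole, and C3 and C6 of the alkene.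

The product side is a single molecule, `O=C1CC[C@H:3]2[CH2:5][O:4][O:1][C@@:6]12Br`, with two five-membered rings: the ketone ring and a new ring of three carbons and two oxygens. Two bonds form. C5-C3 is a new bond between the methylene carbon and the alkene carbon bearing hydrogen, and O1-C6 is a new bond between the terminal oxygen and the alkene carbon bearing bromine. C3-C6 drops to a single bond, and it is the bond shared by the two rings. C5-O4 drops to a single bond as well. The formal charges on O4 and O1 are gone in the product. There the bromine and O1 share C6. C3 and C6 are stereocentres, drawn with one definite relative configuration.

Throughout this class two molecules become one; a single level serves throughout, B3LYP-D3(BJ)/def2-SVP in the gas phase, for geometries and harmonic frequencies too; a reaction energy here is the product side's energy less the reactant side's, taken between the separate, relaxed molecules of the two sides.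

For this step the calculation gives a reaction energy of -61.9 kcal/mol in electronic energy and of -57.5 kcal/mol with zero-point energy: its correction is +4.4 kcal/mol.

The correction is a change in zero-point energy, the energy that every vibration keeps even at absolute zero: two molecules end as one, so free motion has turned into further vibrations, and the product side holds more zero-point energy.

For the 22,029 computed steps of whatever class in which two molecules become one, the largest with 28 non-hydrogen atoms, the correction has a median of +4.5 kcal/mol, and four in five lie between +3.4 kcal/mol and +5.6 kcal/mol; where no class is known, add 4.5 kcal/mol to the electronic reaction energy and keep a margin of 1.1 kcal/mol. That count is mostly of cycloadditions, though, and a whole class of any kind can lie outside its margin.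

+5.1 kcal/mol is the median correction of 241 counted steps of this one class; four in five of them lie from +4.5 kcal/mol to +5.5 kcal/mol; the step told here stands under that range.

The class's rule gives a further step's reaction energy with zero-point energy as its electronic reaction energy plus 5.1 kcal/mol, give or take 0.6 kcal/mol, as far as that range reaches from the median; such a margin covers the correction alone and says nothing of how accurate either reaction energy is.

For this step the coarser estimate is -57.4 kcal/mol, the computed value -57.5 kcal/mol: 0.1 kcal/mol away, inside the coarser rule's margin of 1.1 kcal/mol.

The class's rule on this step: -61.9 kcal/mol plus 5.1 kcal/mol gives -56.8 kcal/mol, 0.7 kcal/mol from the computed -57.5 kcal/mol, outside the class's margin of 0.6 kcal/mol; the nearer estimate is the coarser one.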